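Exam question: for the step `C[C:8]#[N+:9][CH-:3]/[CH:2]=[C:6](/c1cccc(C#N)c1)[CH3:1]>>C/[CH:8]=[N:9]/[CH:3]=[CH:2]\[C:6](c1cccc(C#N)c1)=[CH2:1]`, follow the reaction from the reactant end to the product end, and state how high its barrier is, where its transition state lies and how far the bond changes have come there.

Answer. Start with the structures as drawn. In `C[C:8]#[N+:9][CH-:3]/[CH:2]=[C:6](\[CH3:1])c1cccc(C#N)c1`, C8 carries a methyl group and stands in a triple bond to N9, which bears the formal positive charge. C3, bonded to N9, bears the formal negative charge and a single hydrogen. C3 is joined to C2, and C2 stands in a double bond to C6. C6 carries two groups: a phenyl ring with a cyano group in the meta position, and the methyl carbon C1, which holds H1 among its three hydrogens. In the product `[CH2:1]=[C:6](/[CH:2]=[CH:3]\[N:9]=[CH:8]\C)c1cccc(C#N)c1`, C8 carries its methyl group and the former H1 and stands in a double bond to N9. The ring and its cyano group stay on C6 on both sides of the arrow.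

As drawn, from left to right, this step is a [1,6] shift of hydrogen from a methyl group, cis to the dipole on the far carbon of the vinyl group, to the nitrile carbon of a C-vinyl nitrile ylide, giving a 2-azatriene.

Reading the two drawings bond by bond, H1-C1 breaks and H1-C8 forms. Along the carbon chain, C1-C6 rises to a double bond, C2-C3 rises to a double bond, and C6-C2 drops to a single bond.

The setting, unless another is named: electronic energy, B3LYP-D3(BJ)/def2-SVP, the gas phase, with a barrier measured from the minimum at the reactant end of the path. By bond order is meant the Wiberg bond order in the IAO basis.

The atom to follow along the path is H1, with its bonds to C1 and C8. 1% into the stretch of the path in which the bonds change, the electronic energy at B3LYP-D3(BJ)/def2-SVP in the gas phase stands at 4.4 kcal/mol above the minimum at the reactant end of the path; H1-C8 is 2.15 Å long (bond order 0.04), H1-C1 is 1.11 Å long (0.90). As for the course of the step, the path runs in one stage.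

How high is the barrier? The calculation gives a barrier that comes to 10.4 kcal/mol above the minimum at the reactant end of the path, in electronic energy at B3LYP-D3(BJ)/def2-SVP in the gas phase. Beside it stands a barrier that comes to 11.9 kcal/mol above the minimum at the reactant end of the path, in electronic energy at ωB97M-V/def2-TZVP//B3LYP-D3(BJ)/def2-SVP in the gas phase.

How far have the bond changes come at the transition state? Judged by how far the bond changes have come at the transition state, 42% on average (under 40% early, over 60% late), the transition state is central; the per cent of the stretch says where it lies on the way, which is another measure.

And where on the path does the transition state lie? The transition state is reached at 63% of the stretch of the path in which the bonds change.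

The bonds to read at that place are H1-C8 and H1-C1. 63% into the stretch of the path in which the bonds change, the electronic energy at B3LYP-D3(BJ)/def2-SVP in the gas phase stands at 10.4 kcal/mol above the minimum at the reactant end of the path; H1-C8 is 1.44 Å long (bond order 0.38), H1-C1 is 1.29 Å long (0.55).

At 63% of that stretch the path is not yet at its end: the energy there lies 27.0 kcal/mol above the minimum at the product end of the path. The step comes out with a reaction energy of -16.6 kcal/mol between the minima at the two ends of the path, in electronic energy at B3LYP-D3(BJ)/def2-SVP in the gas phase. B3LYP-D3(BJ)/def2-SVP puts this step's reaction energy too high: on the same geometries ωB97M-V/def2-TZVP gives -24.6 kcal/mol.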